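How does a five-membered ring turn into a three-membered one in a single step, and what does that cost? I read the structures before anything else.

The reactant is `[H]/N=[C:5]1/[N:3]=[CH:6]N=[C:8]1C`. I see a ring of five atoms. C5 carries an imine group outside the ring. C5 is bonded to N3 on one side and to C8 on the other. C8 carries a methyl group. C6 sits between N3 and the second ring nitrogen, and it bears a hydrogen.

The product is `C[C:8]1=N[C@H:6]1[N:3]=[C:5]=N`. Now C8, C6 and the unlabelled ring nitrogen make a ring of three atoms. N3 hangs on C6, outside that ring, and a cumulated chain runs on from N3 over C5.

I commit to the bookkeeping. C8-C6 forms. C5-C8 breaks. C5-N3 rises to a double bond. C6-N3 drops to a single bond. The four reacting atoms, C5, N3, C6 and C8, make a ring of four at the saddle point.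

What is open? How close are C8 and C6 at the saddle point? How wide is the gap between C5 and C8? Which of these two bonds has come further?

Distances come next. The calculation gives C8-C6 at 1.94 Å and C5-C8 at 2.62 Å at the transition state.

For shares of change I need a definition: bond orders are Wiberg bond orders in the IAO basis and charges are IAO charges, at B3LYP-D3(BJ)/def2-SVP on the data set's geometries. On the two bonds, the calculation finds that at the transition state, C8-C6 is less advanced than C5-C8. In figures, C5-C8 stands at 89% of its change in bond order at the transition state, and C8-C6 stands at 46% of its change in bond order.

What about the two bonds to N3? The calculation puts C5-N3 with a bond order of 1.68 and C6-N3 with a bond order of 1.23.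

Which side does the saddle point look like? By the calculation, the transition state is late.

Now the energies, and a convention for them: barriers are counted from the reactant as the data set optimised it on its own; unless something else is named they are given in electronic energy, in the gas phase, at B3LYP-D3/TZVP. The RGD1 data set reports no path followed from this saddle point at a DFT level; it assigned the saddle point to this reaction with a trained classifier; the energies, at B3LYP-D3/TZVP, are the set's own, and the bond orders and charges are ours, at B3LYP-D3(BJ)/def2-SVP on the set's geometries.

How high is the climb? The calculation gives a 75.9 kcal/mol barrier in electronic energy at B3LYP-D3/TZVP in the gas phase (above the reactant as the data set optimised it on its own).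

How do the two sides compare? The calculation gives a reaction energy in electronic energy at B3LYP-D3/TZVP in the gas phase (between the molecules of the two sides, each as the data set optimised it on its own) that comes to 27.0 kcal/mol.

And the way back? The calculation gives a reverse barrier of 48.9 kcal/mol in electronic energy at B3LYP-D3/TZVP in the gas phase (above the product as the data set optimised it on its own).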